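`O=[C:8]1[CH:3]=[C:2](Oc2ccccc2)[C@H:9]1F`

A fluorine and a hydrogen sit on C9, and the neighbouring C8 carries the carbonyl oxygen. C2, the other ring neighbour of C9, bears a phenoxy group through its ether oxygen. C3 carries one hydrogen and links C2 to C8. Going round the ring, the atoms run C8, C3, C2, C9. The reaction as drawn is `O=[C:8]1[CH:3]=[C:2](Oc2ccccc2)[C@H:9]1F>>O=[C:8]=[CH:3]/[C:2](Oc1ccccc1)=[CH:9]/F`. On the left stands a ring of four carbon atoms with a carbonyl group and one carbon-carbon double bond. On the right stands an open chain with the fluorine on one terminal alkene carbon and the ketene group at the other terminus. The phenoxy group stays on C2 on both sides, and the carbonyl oxygen stays on C8. As drawn, C8-C9 breaks. C8-C3 rises to a double bond, C2-C9 rises to a double bond, and C3-C2 drops to a single bond. As drawn, from left to right, this step is an electrocyclic ring opening of a cyclobutenone to a vinylketene.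

The forecaster reasoned that no second bond would form in a separate event, so the path should run in one stage through a single transition state. The forecaster thought that the open chain would be comparable in energy to the ring or slightly above it. The forecaster concluded that the transition state should therefore lie near the middle of the path, with C8-C9 stretched and the new pi bonds partly formed. Opening the ring was expected to release its tension and so help the bond to loosen. The forecaster judged that the lone pairs of the fluorine on C9 would stabilise the developing terminal alkene. The forecaster pictured the phenoxy group on C2 as a pi donor that would push density through C3 toward C8. The forecaster argued that the carbonyl oxygen of the forming ketene would pull density along the same chain. All of this should bring the barrier under that of the unsubstituted ring.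

With these expectations in place, the path can be followed from the ring end. Two conventions apply from here on. Barriers are counted from the minimum at the reactant end of the path; unless something else is named they are given in electronic energy, in the gas phase, at B3LYP-D3(BJ)/def2-SVP. Bond orders are Wiberg bond orders in the IAO basis and charges are IAO charges.

How long is C8-C9 on the way up? On the climb, at 25% of the stretch of the path in which the bonds change the electronic energy at B3LYP-D3(BJ)/def2-SVP in the gas phase is 12.6 kcal/mol above the minimum at the reactant end of the path, with C8-C9 at 1.76 Å (bond order 0.76). The next thing to locate is the saddle point. Where does it lie? The transition state comes at 58% of the stretch of the path in which the bonds change. C8-C9 is half changed at 53% of that stretch. On the position of this point, the blind forecast that the transition state would be central holds: judged by how far the bond changes have come, the transition state is central.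

How high does the saddle point stand above the ring? The calculation arrives at a barrier in electronic energy above the minimum at the reactant end of the path at B3LYP-D3(BJ)/def2-SVP in the gas phase that comes to 21.9 kcal/mol. Beside it stands a barrier in electronic energy above the minimum at the reactant end of the path at ωB97M-V/def2-TZVP//B3LYP-D3(BJ)/def2-SVP in the gas phase that comes to 25.9 kcal/mol. The blind forecast of 27.0 kcal/mol for the barrier in electronic energy above the minimum at the reactant end of the path at B3LYP-D3(BJ)/def2-SVP in the gas phase came out 5.1 kcal/mol too high. As for the form of the path, the blind forecast that the path would run in one stage holds: the path has a single stage.

Beyond the saddle point the same bond is the one to read once more: at 75% of the stretch of the path in which the bonds change the electronic energy at B3LYP-D3(BJ)/def2-SVP in the gas phase is 18.4 kcal/mol above the minimum at the reactant end of the path, with C8-C9 at 2.34 Å (bond order 0.18). The point at 75% of that stretch is not the path's end: its energy stands 15.3 kcal/mol above the minimum at the product end of the path. The step has a reaction energy of 3.1 kcal/mol in electronic energy between the minima at the two ends of the path at B3LYP-D3(BJ)/def2-SVP in the gas phase.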